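The forecaster's first thought on seeing `FC(F)(F)/[CH:1]=[CH:3]/[CH:7]=[CH2:5].c1cc(C[CH:8]=[O:6])co1>>FC(F)(F)[C@H:1]1[CH:3]=[CH:7][CH2:5][C@H:8](Cc2ccoc2)[O:6]1` would be of a new ring closed by C5-C8 and C1-O6. As drawn, from left to right, this step is a hetero-Diels-Alder reaction of a diene with a heterodienophile. Partner A is `[CH2:5]=[CH:7]/[CH:3]=[CH:1]/C(F)(F)F`, which bears C1, C3, C5 and C7, and partner B is `[O:6]=[CH:8]Cc1ccoc1`, which bears O6 and C8. As drawn, C1 bears the trifluoromethyl group, C5 is the methylene end of the chain, and C8 is the aldehyde carbon, which carries the furan ring through a methylene link. In the product, O6, C1, C3, C7, C5 and C8 make up a six-membered ring. C3-C7 rises to a double bond, while C3-C1, C5-C7 and C8-O6 each drop to a single bond.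

The forecaster reasoned that a carbonyl would be a poor partner for a neutral diene. It argued that the trifluoromethyl group on C1 would draw electron density out of the diene. It concluded that neither partner would be well set up to donate to the other. The barrier should then stand above that of a simple addition between carbon partners, and the forecaster expected no relief from that without a catalyst. Turning to the bonds, the forecaster judged the methylene end at C5 to be the most reactive end of the diene. It thought the carbonyl carbon C8 to be the electrophilic end of the aldehyde. The forecaster expected a short C5-C8 distance at the transition state, and it expected C1-O6 to stay the longer of the two. With a high barrier in mind, the forecaster concluded that the transition state would be central.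

The calculation supplies each of these items in turn. The path runs in one stage. Energies are given in electronic energy at ωB97M-V/def2-TZVP//B3LYP-D3(BJ)/def2-SVP in the gas phase and a barrier is counted from the separated molecules, unless something else is named.

The frontier orbitals of the separated partners open the account. Partner A has the HOMO of partner A at -7.2 eV at B3LYP-D3(BJ)/def2-SVP and the LUMO of partner A at -1.7 eV at B3LYP-D3(BJ)/def2-SVP. Partner B has the HOMO of partner B at -6.3 eV at B3LYP-D3(BJ)/def2-SVP and the LUMO of partner B at -0.9 eV at B3LYP-D3(BJ)/def2-SVP. Across the pair, the gap from the HOMO of partner B to the LUMO of partner A at B3LYP-D3(BJ)/def2-SVP, 4.6 eV, is smaller than the gap from the HOMO of partner A to the LUMO of partner B at B3LYP-D3(BJ)/def2-SVP, 6.3 eV.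

Next comes the cost of reaching the saddle point. Split into its parts, the 27.5 kcal/mol of electronic energy to distort partner A, the 15.8 kcal/mol of electronic energy to distort partner B and the electronic interaction energy of -23.1 kcal/mol between them add up to the barrier of 20.2 kcal/mol in electronic energy above the separated molecules at B3LYP-D3(BJ)/def2-SVP in the gas phase. The climb itself comes out as a barrier of 26.2 kcal/mol above the separated molecules, in electronic energy at ωB97M-V/def2-TZVP//B3LYP-D3(BJ)/def2-SVP in the gas phase. The blind forecast of 29.0 kcal/mol for the barrier in electronic energy above the separated molecules at ωB97M-V/def2-TZVP//B3LYP-D3(BJ)/def2-SVP in the gas phase was 2.8 kcal/mol too high. Between the two ends of the step stands a -28.6 kcal/mol reaction energy between the separate, relaxed molecules of the two sides, in electronic energy at ωB97M-V/def2-TZVP//B3LYP-D3(BJ)/def2-SVP in the gas phase.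

The geometry of the saddle point is the next question. The new carbon-carbon contact has a C5-C8 distance of 2.04 Å at the transition state. The forecast of 2.15 Å for C5-C8 was 0.11 Å too long, which counts as a hit. The contact through oxygen has a C1-O6 distance of 2.02 Å. The forecast of 2.30 Å for C1-O6 was 0.28 Å too long. The finished ring has a C5-C8 distance of 1.53 Å at the product end of the path and a C1-O6 distance of 1.40 Å.

Charges are IAO charges and bond orders are Wiberg bond orders in the IAO basis, at B3LYP-D3(BJ)/def2-SVP. The charges on the reacting atoms are best read in pairs. C8 carries a charge of 0.28 e on C8 at the reactant end of the path and a charge of 0.17 e on C8 at the transition state. O6 carries a charge of -0.38 e on O6 at the reactant end of the path and a charge of -0.44 e on O6 at the transition state. On the diene, C1 has a charge of -0.19 e on C1 at the reactant end of the path and a charge of -0.04 e on C1 at the transition state, and C5 has a charge of -0.27 e on C5 at the reactant end of the path and a charge of -0.28 e on C5 at the transition state.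

The bonds themselves remain. The saddle point shows a bond order of 0.47 for C5-C8 and a bond order of 0.36 for C1-O6. Along the diene chain it shows a bond order of 1.42 for C7-C3, a bond order of 1.42 for C5-C7 and a bond order of 1.45 for C3-C1, and the carbonyl shows a bond order of 1.43 for C8-O6. C5-C8 stands at 48% of its change in bond order, and C1-O6 stands at 36% of its change in bond order. The two forming bonds have made 42% of their change in bond order on average, with a synchronicity of 0.87 at the transition state. The blind forecast that the transition state would be central holds: the transition state is central.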